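`C[CH:7]=[O:5].C=[CH:9][C:1](N)(O)[OH:3]`

Six atoms make up the ring in which the bonds change at the saddle point: C1, C9, C7, O5, H3 and O3. The step joins `C[CH:7]=[O:5]` and `C=[CH:9][C:1](N)(O)[OH:3]`. In `C[CH:7]=[O:5]`, C7 is the carbonyl carbon and O5 its oxygen. In `C=[CH:9][C:1](N)(O)[OH:3]`, C1 carries an amino group, two hydroxyl groups and a vinyl group attached through C9; one of the hydroxyl oxygens is O3, and it bears H3. Two bonds form, C7-C9 and O5-H3, and two break, C9-C1 and O3-H3. C1-O3 rises to a double bond, and C7-O5 drops to a single bond. The products are `C=[CH:9][CH:7](C)[OH:5]`, with the vinyl group now on C7 and the former H3 on O5, and `NC(=O)O`.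

The saddle point and the minima on both sides were optimised at B3LYP-D3(BJ)/def2-SVP in the gas phase; every other level named below is a single point on those geometries. How high is the barrier at each level? What is the reaction energy at each? And how far does each barrier differ from the one at the geometry's own level?

Throughout, energies are given in electronic energy at B3LYP-D3(BJ)/def2-SVP in the gas phase, unless something else is named, and a barrier is counted from the separated molecules. The calculation starts from a 31.9 kcal/mol barrier in electronic energy above the separated molecules at B3LYP-D3(BJ)/def2-SVP in the gas phase. Next comes a 38.8 kcal/mol barrier in electronic energy above the separated molecules at B3LYP/def2-SVP//B3LYP-D3(BJ)/def2-SVP in the gas phase. Then comes a 44.1 kcal/mol barrier in electronic energy above the separated molecules at M06-2X/def2-TZVP//B3LYP-D3(BJ)/def2-SVP in the gas phase. The series closes with a 44.9 kcal/mol barrier in electronic energy above the separated molecules at ωB97M-V/def2-TZVP//B3LYP-D3(BJ)/def2-SVP in the gas phase.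

Now the whole step, from the two reactants to the two products. Its balance at the geometry's own level is a -25.9 kcal/mol reaction energy in electronic energy between the separate, relaxed molecules of the two sides at B3LYP-D3(BJ)/def2-SVP in the gas phase. In the same order of levels there follow a -26.2 kcal/mol reaction energy in electronic energy between the separate, relaxed molecules of the two sides at B3LYP/def2-SVP//B3LYP-D3(BJ)/def2-SVP in the gas phase, then a -25.2 kcal/mol reaction energy in electronic energy between the separate, relaxed molecules of the two sides at M06-2X/def2-TZVP//B3LYP-D3(BJ)/def2-SVP in the gas phase, and finally a -24.8 kcal/mol reaction energy in electronic energy between the separate, relaxed molecules of the two sides at ωB97M-V/def2-TZVP//B3LYP-D3(BJ)/def2-SVP in the gas phase.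

That leaves the third question, which concerns the saddle point alone and takes the three levels once more in the same order. Set against B3LYP-D3(BJ)/def2-SVP, B3LYP/def2-SVP//B3LYP-D3(BJ)/def2-SVP raises the barrier, counted from the separated molecules, by 7.0 kcal/mol, both in electronic energy in the gas phase. For the second of the three, set against B3LYP-D3(BJ)/def2-SVP, M06-2X/def2-TZVP//B3LYP-D3(BJ)/def2-SVP raises the barrier, counted from the separated molecules, by 12.2 kcal/mol, both in electronic energy in the gas phase. For the third, set against B3LYP-D3(BJ)/def2-SVP, ωB97M-V/def2-TZVP//B3LYP-D3(BJ)/def2-SVP raises the barrier, counted from the separated molecules, by 13.0 kcal/mol, both in electronic energy in the gas phase.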